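The bonds to be made and broken stand in the labelled reaction `CC(C)[C@@H](c1cc(=O)c(O)cn1-c1cccc(-c2ccccc2)c1)[OH:9].CC(C)[C:4](=O)[n+:8]1ccc(N2CCCC2)cc1.CC(C)C(=O)[O-:6]>>CC(C)[C@@H](c1cc(=O)c(O)cn1-c1cccc(-c2ccccc2)c1)[O:9][C:4](=O)C(C)C.CC(C)C(=O)[OH:6].c1c[n:8]ccc1N1CCCC1`: O9-C4 and H9-O6 form, while C4-N8 and O9-H9 break. As drawn, the step is an acyl transfer from an acyl pyridinium ion to an alcohol, with a carboxylate taking the proton.

Which groups sit on the reacting atoms? In the isobutyryl pyrrolidinopyridinium, C4 is a carbonyl carbon. It bears an isopropyl group and is joined to N8, the ring nitrogen with the formal positive charge. The pyrrolidine ring stands on the ring carbon para to N8. In the substrate, O9 and H9 make up a hydroxyl group. The carbon that bears O9 is a stereocentre, and its other neighbours are a hydrogen, an isopropyl group and a ring. That ring holds a ring carbonyl group, a second hydroxyl group and, on its nitrogen, a phenyl ring that bears a further phenyl ring. In the isobutyrate, O6 is an oxygen with a formal negative charge. In the products, O9 and C4 are bonded within an ester group, the former H9 sits on O6 in isobutyric acid, and N8 is the ring nitrogen of a neutral pyrrolidinopyridine.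

How long are the forming and breaking bonds at the transition state, and where does H9 stand between O9 and O6? The optimised structure shows 1.97 Å for O9-C4 and 1.18 Å for H9-O6 and 1.53 Å for C4-N8 and 1.23 Å for O9-H9 at the saddle. The reference lengths for the breaking bonds are C4-N8 at 1.47 Å at the start of the path and O9-H9 at 1.00 Å at the path's start. The reference lengths for the forming bonds are O9-C4 at 1.37 Å at the path's end and H9-O6 at 0.98 Å at the product end of the path.

How much of each bond is present in that same picture? Bond orders are Wiberg values, taken from GFN2-xTB. The forming bonds carry O9-C4 with a bond order of 0.32 at the transition state and H9-O6 with a bond order of 0.47. The breaking bonds carry C4-N8 with a bond order of 0.82 and O9-H9 with a bond order of 0.36.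

How high is the barrier, and where does the step lie in energy? Counting starts at the reactant-side minimum, in gas-phase electronic energy; at the start of the path the molecules form a single complex. OrbMol v2 (a neural network potential) produced both energies and geometries. The potential was built to copy ωB97M-V/def2-TZVPD. Every electronic energy carries a correction from a small network trained on like steps at the potential's target DFT level. The calculation gives an activation barrier of 6.8 kcal/mol. The energy balance of the step is a -17.9 kcal/mol reaction energy between the two end minima, with the products together as one complex. The barrier starts from one arrangement and conformer of the partners, and a lower one is not ruled out. The electronic energies contain no zero-point energy, and a hydrogen moves in this step. The path ends with the pyridine off the carbon, and a shallow adduct in between cannot be ruled out at the reference level.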